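`[H]/[N:8]=[CH:6]\C.O[C:3](O)=[O:2]`

C6 carries a methyl group and one hydrogen and is doubly bonded to N8, which carries one hydrogen, while C3 carries two hydroxyl groups and is doubly bonded to O2. Partner A is `[H]/[N:8]=[CH:6]\C`, which bears C6 and N8, and partner B is `[O:2]=[C:3](O)O`, which bears O2 and C3. The drawn product is a four-membered ring of two carbons, one nitrogen and one oxygen. Two bonds form, C6-C3 and N8-O2, and C6-N8 and C3-O2 each drop to a single bond. The methyl group stays on C6 and both hydroxyl groups stay on C3.

The forecaster reasoned that a four-centre addition of this kind would have no favourable orbital pathway. It argued that the pairing of atoms would work against both new bonds: C6 and C3 would both be electrophilic centres, and N8 and O2 would both be nucleophilic atoms bearing lone pairs. The two hydroxyl groups should make C3 less electrophilic by donation, and the methyl group should add a little donation to C6. The forecaster judged that the ring closure would not be strongly driven. It concluded that the barrier would stand above what a polar stepwise addition would need. For the saddle point, the forecaster expected C6-C3 to be the further advanced bond, since it would be the stronger and more covalent of the two. N8-O2 should trail, since bringing two lone-pair-bearing atoms together should be the least favourable part of the motion. It reasoned that the C6-C3 contact would be the tighter, and that N8-O2 would remain further from its final length.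

The optimised saddle point has lengths of 1.82 Å for C6-C3 and 1.99 Å for N8-O2 at the transition state. The forecast of 1.90 Å for C6-C3 is 0.08 Å longer than the calculated value and counts as a hit. On the nitrogen-oxygen distance, the forecast of 2.10 Å for N8-O2 is 0.11 Å longer than the calculated value and counts as a hit. The closed ring has a C6-C3 distance of 1.54 Å at the product end of the path and an N8-O2 distance of 1.47 Å.

Bond orders are Wiberg bond orders in the IAO basis and charges are IAO charges, at B3LYP-D3(BJ)/def2-SVP. The two forming bonds carry a bond order of 0.52 for C6-C3 at the transition state and a bond order of 0.46 for N8-O2. The other two bonds of the ring carry a bond order of 1.25 for C6-N8 and a bond order of 1.17 for C3-O2. In terms of progress, C6-C3 has made 56% of its change in bond order, and N8-O2 has made 47% of its change in bond order. The blind forecast that C6-C3 would be further along than N8-O2 at the transition state has the numbers leaning in its favour: they put C6-C3 ahead, though not by enough on every measure for a firm call. Where does the saddle point lie between the two ends? The two forming bonds have made 52% of their change in bond order on average at the transition state, and the transition state is central. Along the whole route, the path has a single stage.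

Which partner gives electrons? Partner A has given up 0.10 e of charge at the transition state, and partner B has taken up 0.10 e of charge at the transition state. For the frontier orbitals, the gap from the HOMO of partner A to the LUMO of partner B at B3LYP-D3(BJ)/def2-SVP, 7.8 eV, is smaller than the gap from the HOMO of partner B to the LUMO of partner A at B3LYP-D3(BJ)/def2-SVP, 8.2 eV.

How high is the climb to this structure? The level is M06-2X/def2-TZVP//B3LYP-D3(BJ)/def2-SVP in the gas phase and the energies are given in electronic energy, unless something else is named; a barrier is counted from the separated molecules. Across the three functionals, on the geometries optimised at B3LYP-D3(BJ)/def2-SVP, the saddle point's and those of the minima on both sides, the barrier in electronic energy above the separated molecules in the gas phase comes to 87.7 kcal/mol at B3LYP-D3(BJ)/def2-SVP, 91.9 kcal/mol at ωB97M-V/def2-TZVP and 95.2 kcal/mol at M06-2X/def2-TZVP. The blind forecast of 48.0 kcal/mol for the barrier in electronic energy above the separated molecules at M06-2X/def2-TZVP//B3LYP-D3(BJ)/def2-SVP in the gas phase lies 47.2 kcal/mol under the calculated value.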